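Which bonds have to be made and broken in `C[S@@:7](=O)[O:9][CH2:6][C:2](c1ccc(F)cc1)=[CH2:4]>>C[S@:7](=O)([CH2:4][C:2](c1ccc(F)cc1)=[CH2:6])=[O:9]`?

C4-S7 has to be made and C6-O9 has to be broken. As drawn, from left to right, this step is a [2,3] rearrangement of an allyl sulfinate to an allyl sulfone. On the left stands the allyl sulfinate. Its sulfur, S7, carries a methyl group, a doubly bonded oxygen and O9, a singly bonded oxygen that links S7 to the methylene carbon C6. C6 is attached to C2, and C2 bears a para-fluorophenyl ring and a double bond to the methylene end C4. On the right stands the allyl sulfone, in which S7 carries the methyl group, two doubly bonded oxygens and the methylene carbon C4. O9 is one of those two oxygens: O9-S7 rises to a double bond. In the carbon chain, C4-C2 drops to a single bond and C2-C6 rises to a double bond, and C6 becomes the methylene end of the alkene. At the transition state, the reacting atoms form a ring of five atoms.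

The energies are electronic, in the gas phase; reaction energies are differences between the reactant and the product, each at its lowest located minimum; both levels are run on one set of geometries, from B3LYP-D3(BJ)/def2-SVP. This step's reaction energy reads 4.3 kcal/mol at B3LYP-D3(BJ)/def2-SVP and -11.7 kcal/mol at B3LYP-D3(BJ)/def2-TZVP; the shift is -16.0 kcal/mol; the two levels give the reaction energy opposite signs. For this class (97 counted steps), shifts run from -15.4 kcal/mol to -13.2 kcal/mol in eight cases of ten, with a median of -14.5 kcal/mol; among those counted, this step lies under that span. For a further step in this class, take 14.5 kcal/mol off the value at B3LYP-D3(BJ)/def2-SVP, and the result estimates that step's reaction energy at B3LYP-D3(BJ)/def2-TZVP, allowing 1.3 kcal/mol, as far as that span reaches from the median; the margin tells how well the one level can stand in for the other in this class, not how accurate either is. On this step: 4.3 kcal/mol less 14.5 kcal/mol gives -10.2 kcal/mol; the value computed at B3LYP-D3(BJ)/def2-TZVP is -11.7 kcal/mol, a gap of 1.5 kcal/mol, outside the margin.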